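`FC(F)(F)C[C@@:7]1([Cl:8])[N:4]=[N:1]1>>FC(F)(F)C[C:7][Cl:8].[N:4]#[N:1]`

`COC(=O)OC[C@@:7]1([Cl:8])[N:4]=[N:1]1>>COC(=O)OC[C:7][Cl:8].[N:4]#[N:1]`

The two reactions drawn here belong to one class: read from left to right, each is a loss of dinitrogen from a diazirine to a carbene.

The trifluoromethyl member and the methoxycarbonyloxy member share the same working end: a three-membered ring of C7, N4 and N1, with a double bond between the two nitrogens. C7 is the only carbon in the ring. Outside the ring it carries the chlorine Cl8 and a side chain that starts with a methylene carbon. Two bonds break in each reaction, C7-N4 and C7-N1, and no new bond is drawn between separate atoms. N4-N1 is drawn double in the ring and triple in the product. The one change lies out on the side chain. In the trifluoromethyl member the methylene carbon bears a trifluoromethyl group; in the methoxycarbonyloxy member it bears a methoxycarbonyloxy group, attached through an oxygen. Neither group sits on a reacting atom: the methylene carbon stands between the group and C7. Each reaction gives two products. One is dinitrogen, made of N4 and N1. The other is the carbene, in which C7 has two bonds, one to Cl8 and one to the methylene carbon, and the side chain keeps its group.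

Gaps of 1.0 kcal/mol or less are left uncalled; one set of geometries, from B3LYP-D3(BJ)/def2-SVP, serves both levels; either member's barrier starts from the reactant at its lowest located minimum; the barriers are told in electronic energy, in the gas phase.

At B3LYP/def2-SVP one finds a barrier of 35.3 kcal/mol for the trifluoromethyl member and of 32.3 kcal/mol for the methoxycarbonyloxy member; between the two lies a gap of 3.0 kcal/mol, the methoxycarbonyloxy member being the lower.

At B3LYP-D3(BJ)/def2-SVP the barrier is 34.8 kcal/mol for the trifluoromethyl member and 32.0 kcal/mol for the methoxycarbonyloxy member; between the two lies a gap of 2.8 kcal/mol, the methoxycarbonyloxy member being the lower.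

Set against B3LYP/def2-SVP, B3LYP-D3(BJ)/def2-SVP moves the trifluoromethyl member's barrier by -0.5 kcal/mol and the methoxycarbonyloxy member's by -0.3 kcal/mol; the gap between the two, counted as the methoxycarbonyloxy member's barrier less the trifluoromethyl member's, changes from -3.0 kcal/mol to -2.8 kcal/mol, by 0.2 kcal/mol.

Among 102 counted pairs that 78 reactions of the class form, a barrier's move has a median size of 0.5 kcal/mol, a gap's move one of 0.4 kcal/mol, and eight of ten gaps move by no more than 0.7 kcal/mol; counted over the 61 pairs whose gap is called at B3LYP/def2-SVP: the same order at B3LYP-D3(BJ)/def2-SVP in 55, the other order in none, too close to call in 6; this pair is one of those counted.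

When a further pair of the class is taken up, the gap at B3LYP/def2-SVP carries over to B3LYP-D3(BJ)/def2-SVP as it is, within 0.7 kcal/mol in eight cases of ten; a barrier by itself moves by 0.5 kcal/mol in the median, more than a gap (0.4 kcal/mol) but less than twice as far; the 0.7 kcal/mol comes from the spread of the gaps' moves and holds nothing of the error of either level.

Here the gap moves by 0.2 kcal/mol and so lies within the 0.7 kcal/mol that eight of ten keep; the pair's order holds: the methoxycarbonyloxy member has the lower barrier at B3LYP/def2-SVP and at B3LYP-D3(BJ)/def2-SVP.

How often such an estimate holds was counted on some computed cases of the class; for further cases it may hold less often.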